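The question is what the step `c1ccc([C:3](=[O:1])[N-:6][N+:9]#[C:5]c2cccnc2)cc1>>c1ccc(-[c:3]2[o:1][c:5](-c3cccnc3)[n:9][n:6]2)cc1` does to its bonds and how high its barrier is.

C3 is a carbonyl carbon: it carries a phenyl ring, it is double-bonded to the oxygen O1, and its third bond runs to N6. N6 bears a formal negative charge and is bonded to N9, which bears a formal positive charge. N9 is triple-bonded to C5, and C5 carries a six-membered ring with one ring nitrogen, with one ring carbon between the point of attachment and that nitrogen. The two formal charges cancel, and the molecule as a whole is neutral. Read along the backbone, the labelled atoms make an open chain: O1, C3, N6, N9, C5. O1 stands at one end of that chain and C5 at the other, and C5 has two neighbours, N9 and the nitrogen-bearing ring.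

The product `c1ccc(-[c:3]2[n:6][n:9][c:5](-c3cccnc3)[o:1]2)cc1` has no open chain and no formal charges. Its phenyl ring and its nitrogen-bearing six-membered ring are joined through a five-membered ring that holds one oxygen and two nitrogens. Reading the labels across, O1 is bonded to both C3 and C5, N6 to C3 and N9, and N9 to N6 and C5. The chain has closed on itself, end to end.

Which bonds must change? One bond forms, C5-O1, and it closes the ring. No bond breaks in this step. The remaining changes are changes of order. C3-O1 drops to a single bond. N6-C3 rises to a double bond. C5-N9 is a triple bond in the reactant and a double bond in the product ring as written with alternating bonds. The phenyl ring stays on C3, the nitrogen-bearing six-membered ring stays on C5, and no bond inside either ring changes. Reactant and product hold the same atoms: this is the ring closure of one molecule, with nothing lost and nothing added.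

Each number in a solvent rests on single points at the gas-phase geometries, in electronic energy at B3LYP-D3(BJ)/def2-SVP, and is set against the gas phase; the barrier is counted from the minimum at the reactant end of the path; up to 0.5 kcal/mol counts as about the same. For this ring closure the calculation finds a barrier of 6.1 kcal/mol in the gas phase. With the conductor-like model, acetonitrile raises the barrier by 1.8 kcal/mol; toluene raises it by 1.0 kcal/mol. With SMD, acetonitrile raises the barrier by 2.0 kcal/mol; toluene raises it by 1.6 kcal/mol. For toluene SMD leaves the barrier 0.6 kcal/mol above the conductor-like model's, the larger of the two gaps between the models. Charges are IAO charges. The labelled atoms are the carbonyl oxygen O1, the carbonyl carbon C3, the nitrogens N6 and N9, and the chain-end carbon C5; at them C5-O1 forms, N6-C3 rises to a double bond, C3-O1 drops to a single bond, and C5-N9 goes from a triple to a double bond. The labelled atoms bear about as much charge, whatever its sign, at the transition state as at the reactant end of the path. Take 100 steps computed alike whose labelled atoms bear about as much charge, signs aside, at the transition state: acetonitrile in the conductor-like model lowers the barrier in 46 of them, leaves it about the same in 36 and raises it in 18; this step is among the 18 with the higher barrier; in SMD acetonitrile raises this step's barrier.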